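Notes to self, groups at the reacting atoms, straight off the drawing: `O=C(C(F)(F)F)[C:2]#[N+:5][S-:4].C/[CH:1]=[N:8]/C>>C[C@H:1]1[S:4][N:5]=[C:2](C(=O)C(F)(F)F)[N:8]1C`. The step drawn here, read from left to right, is a 1,3-dipolar cycloaddition of a nitrile sulfide to an imine.

The nitrile sulfide is `O=C([C:2]#[N+:5][S-:4])C(F)(F)F`. Its C2 carries a carbonyl group with a trifluoromethyl group on it, and a triple bond links C2 to N5. N5 bears the formal positive charge and the terminal S4 the formal negative one. The imine is `C/[CH:1]=[N:8]/C`. C1 carries a methyl group and a hydrogen, N8 carries a methyl group, and the two methyl groups are drawn trans across the double bond.

Two bonds form. C2-N8 joins the nitrile sulfide's carbon to the imine nitrogen, and S4-C1 joins the terminal sulfur to the imine carbon. N8-C1 drops to a single bond. C2-N5 is drawn triple on the left and double on the right. The product is `C[C@H:1]1[S:4][N:5]=[C:2](C(=O)C(F)(F)F)[N:8]1C`, one five-membered ring. Its ring order is C1, S4, N5, C2, N8, then back to C1. The product is drawn with no formal charges, so the positive charge on N5 and the negative charge on S4 are both gone. C1 is a stereocentre on the product side, drawn with one defined configuration.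

Geometries, harmonic frequencies and energies are all computed at B3LYP-D3(BJ)/def2-SVP in the gas phase; both reaction energies are taken between the separate, relaxed molecules of the two sides, the reactant side's energy being taken off the product side's; throughout this class two molecules become one. This step has an electronic reaction energy of -45.7 kcal/mol; with zero-point energy it stands at -41.8 kcal/mol: a correction of +3.9 kcal/mol. Zero-point energy is what vibrations hold even at absolute zero; where two molecules join, part of their translation and rotation turns into new vibrations, which add to the product side's zero-point energy. Over 22,029 computed steps of every class in which two molecules become one (up to 28 non-hydrogen atoms), the median correction is +4.5 kcal/mol, four in five from +3.4 kcal/mol to +5.6 kcal/mol; a step of an unknown class can go by this: add 4.5 kcal/mol to its electronic reaction energy, give or take 1.1 kcal/mol. That margin comes from the classes counted, most of them cycloadditions, and holds less often outside them. In this one class 69 steps are counted: median correction +3.9 kcal/mol, four fifths of them between +3.4 kcal/mol and +4.7 kcal/mol; this step's own correction lies inside that range. For a further step of the class: add 3.9 kcal/mol to its electronic reaction energy to obtain the one with zero-point energy; margin 0.8 kcal/mol (how far that range reaches from its median); a margin here is on the correction alone, not on the reaction energy's own accuracy. Here the rule by the count of molecules yields -41.2 kcal/mol and the calculation -41.8 kcal/mol: a gap of 0.6 kcal/mol, inside that rule's margin of 1.1 kcal/mol. With the class's median, -45.7 kcal/mol plus 3.9 kcal/mol, the estimate for this step, -41.8 kcal/mol, meets the computed value to the tenth; on this step the class's rule is the closer of the two.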